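Given `CCC[N:5](C)C.C[CH2:8][Br:6]>>CCC[N+:5](C)(C)[CH2:8]C.[Br-:6]`, the forecaster reasoned that N5 would attack C8 and displace the bromine. As drawn, from left to right, this step is a Menshutkin reaction (an amine with an alkyl halide). Partner A is `CCC[N:5](C)C`, which bears N5, and partner B is `C[CH2:8][Br:6]`, which bears Br6 and C8.

What can be read from the drawing alone? N5 carries two methyl groups and a propyl group, and it bears no charge as drawn. C8 is a methylene carbon that carries a methyl group and Br6. Two bonds change: N5-C8 forms and C8-Br6 breaks. The product side shows a nitrogen with four carbon neighbours and a positive charge, beside a free bromide.

What should the transition state look like, seen from these structures alone? The forecaster reasoned that N5 would be a fairly nucleophilic nitrogen. It expected bromide to be a good leaving group. The forecaster reasoned that charge separation would be incomplete at the transition state. It expected both changing bonds to be stretched beyond their equilibrium values, and it guessed one length for each. The forecaster argued that the step would be driven forward yet would need considerable bond reorganisation. It reasoned that a neutral amine would give an ion pair that the continuum should stabilise. It concluded that the transition state would be central. And how high should the climb be? The forecaster reasoned that the methyl group on C8 and the three alkyl groups on N5 would add some hindrance. It guessed one figure for the barrier above the separated molecules.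

Each of these claims now needs a number behind it, and the shape of the path comes before any of them. Along the path the bonds change in one stage.

How long is the bond that must break, in the reactant and at the top of the climb? In the optimised structures the breaking bond has a C8-Br6 distance of 2.01 Å at the reactant end of the path and a C8-Br6 distance of 2.43 Å at the transition state. The forecast of 2.45 Å for C8-Br6 came out 0.02 Å too long, which counts as a hit.

That settles one side of the transition state, and the other side needs its own answer. How close has the nitrogen come? The forming bond has an N5-C8 distance of 1.53 Å at the product end of the path and an N5-C8 distance of 2.34 Å at the transition state. The forecast of 2.15 Å for N5-C8 came out 0.19 Å too short.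

Lengths alone leave open how much of each bond has changed, so a measure of bonding is needed. Bond orders are Wiberg bond orders in the IAO basis and charges are IAO charges, at B3LYP-D3(BJ)/ma-def2-SVP (with p functions on hydrogen). The calculation assigns an N5-C8 bond order of 0.26 at the transition state and a C8-Br6 bond order of 0.52. Measured against the end of the path, N5-C8 has covered 28% of the way to its product bond order, and C8-Br6 has covered 45% of the way to its product bond order. The two forming and breaking bonds have made 36% of their change in bond order on average. As for the look of the transition state, the blind forecast that the transition state would be central does not hold: the transition state is early.

Where does the charge sit along the way? Each atom has to be compared with itself, at both points. The attacking nitrogen has -0.25 e on N5 at the reactant end of the path and -0.16 e on N5 at the transition state. The attacked carbon has -0.22 e on C8 at the reactant end of the path and -0.09 e on C8 at the transition state. The bromine has -0.18 e on Br6 at the reactant end of the path and -0.58 e on Br6 at the transition state. Counted by whole molecules, partner A has given up 0.23 e of charge at the transition state, and partner B has taken up 0.23 e of charge at the transition state.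

Which pairing of frontier orbitals lies closer? The gap from the HOMO of partner A to the LUMO of partner B at B3LYP-D3(BJ)/ma-def2-SVP (with p functions on hydrogen), 5.2 eV, is smaller than the gap from the HOMO of partner B to the LUMO of partner A at B3LYP-D3(BJ)/ma-def2-SVP (with p functions on hydrogen), 8.0 eV.

The energies come next, and their terms need fixing beforehand. Energies are given in electronic energy at ωB97M-V/def2-TZVP//B3LYP-D3(BJ)/ma-def2-SVP (with p functions on hydrogen) in a conductor-like polarizable continuum model of acetonitrile, unless something else is named, and a barrier is counted from the separated molecules; the geometries were optimised in that medium too. What does the step as a whole amount to? Its two sides differ by a -26.1 kcal/mol reaction energy in electronic energy between the separate, relaxed molecules of the two sides at ωB97M-V/def2-TZVP//B3LYP-D3(BJ)/ma-def2-SVP (with p functions on hydrogen) in a conductor-like polarizable continuum model of acetonitrile.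

What does it cost to bring each partner into its shape at the transition state? The electronic distortion energy of partner A at B3LYP-D3(BJ)/ma-def2-SVP (with p functions on hydrogen) in a conductor-like polarizable continuum model of acetonitrile, 0.8 kcal/mol, is smaller than that of partner B, 15.6 kcal/mol. Set against that cost stands an electronic interaction energy of -10.7 kcal/mol between the two distorted partners at the transition state at B3LYP-D3(BJ)/ma-def2-SVP (with p functions on hydrogen) in a conductor-like polarizable continuum model of acetonitrile. Next comes a barrier in electronic energy above the separated molecules at B3LYP-D3(BJ)/ma-def2-SVP (with p functions on hydrogen) in a conductor-like polarizable continuum model of acetonitrile that comes to 5.8 kcal/mol.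

One question is left: what figure answers the question of height? The calculation arrives at a barrier in electronic energy above the separated molecules at ωB97M-V/def2-TZVP//B3LYP-D3(BJ)/ma-def2-SVP (with p functions on hydrogen) in a conductor-like polarizable continuum model of acetonitrile that comes to 11.7 kcal/mol. The blind forecast of 22.0 kcal/mol for the barrier in electronic energy above the separated molecules at ωB97M-V/def2-TZVP//B3LYP-D3(BJ)/ma-def2-SVP (with p functions on hydrogen) in a conductor-like polarizable continuum model of acetonitrile came out 10.3 kcal/mol too high.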